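Hydroxyl, amino, methyl and carbonyl groups sit on or next to the reacting atoms of `C[CH:8]=O.C/[C:6](O)=[C:4](/N)O>>C[C:8](=O)[C@:4](N)(O)[C@@H:6](C)O`. In this step a carbon-carbon bond forms, a carbon-hydrogen bond forms, a carbon-hydrogen bond breaks and a carbon-carbon double bond becomes a single bond; the steps of its class, steps that start from two molecules, taken from a public data set and computed anew, all share this pattern of bonds between the same elements. The sorting looks at the changing bonds and at which of them share an atom, at nothing beyond in the molecules; the members hold up to 10 non-hydrogen atoms.

What are the two molecules? One, `C[CH:8]=O`, is acetaldehyde: C8 is its carbonyl carbon and carries a methyl group, the carbonyl oxygen and H8. The other, `C/[C:6](O)=[C:4](/N)O`, is an alkene with its double bond between C4 and C6. Each end of that double bond bears a hydroxyl group; C4 also bears an amino group, and C6 also bears a methyl group.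

Which bonds change? C8-H8 breaks and C6-H8 forms, and H8 ends on C6. In the same step C4-C8 forms, joining the carbonyl carbon of the aldehyde to the end of the alkene that bears the amino group, and C4-C6 drops to a single bond.

What do the reacting atoms make at the saddle point? C4, C6, H8 and C8 form a ring of four atoms there.

What is new in the product? In `C[C:8](=O)[C@:4](N)(O)[C@@H:6](C)O`, C4 bears an acetyl group, with C8 as its carbonyl carbon, and C6 bears the former H8. Both C4 and C6 are drawn as stereocentres.

Electronic energies in the gas phase, barriers from the separated molecules; both levels on geometries from B3LYP-D3(BJ)/def2-SVP. The barrier of this step: 28.0 kcal/mol at M06-2X/def2-TZVP; 25.9 kcal/mol at ωB97M-V/def2-TZVP; the move, -2.1 kcal/mol. Among the 86 steps of its class computed alike the median move is -0.3 kcal/mol; between -1.8 kcal/mol and +0.8 kcal/mol lie eight of ten: this step lies under the lower end of that span. A small median move, -0.3 kcal/mol: the allowance is what to mind; for a next step of this class computed alike, add the class's median to its barrier at M06-2X/def2-TZVP and allow 1.5 kcal/mol either way for the barrier at ωB97M-V/def2-TZVP: of the steps counted, eight of ten or more bear that out. This step's own barriers, 28.0 kcal/mol at M06-2X/def2-TZVP and 25.9 kcal/mol at ωB97M-V/def2-TZVP, differ by 2.1 kcal/mol; once the median is added the distance is 1.8 kcal/mol (the sum: 27.7 kcal/mol): outside the allowance. This step is one of the 86 steps counted.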